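The bonds to be made and broken can be read from the labelled reaction `O=[c:2]1[o:5][n:4][c:3](-[c:8]2ccccn2)[o:9]1>>O=[C:2]=[O:5].c1cc[c:8]([N:4]=[C:3]=[O:9])nc1`. The step drawn here, read from left to right, is a loss of carbon dioxide from a dioxazolone to an isocyanate (the Lossen type). The starting molecule, `O=[c:2]1[o:5][n:4][c:3](-[c:8]2ccccn2)[o:9]1`, holds a five-membered ring of C2, O5, N4, C3 and O9, and the right-hand side has two molecules: carbon dioxide, `O=[C:2]=[O:5]`, and the isocyanate `c1cc[c:8]([N:4]=[C:3]=[O:9])nc1`.

One bond forms and three bonds break. C8-N4 forms, and this new bond joins the pyridine carbon to the nitrogen of the five-membered ring. C8-C3 breaks, which detaches the pyridine ring from the ring carbon that carries it on the left. N4-O5 breaks, which parts the nitrogen from its oxygen neighbour. C2-O9 breaks, which parts the carbonyl carbon from the ring oxygen on its other side. Two further bonds stay in place and change their order: C3-O9 rises to a double bond, and O5-C2 rises to a double bond.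

The substitution at these atoms is plain to see in the drawing. C2 is a carbonyl carbon: it bears an exocyclic oxygen without a label and stands between O5 and O9, so three oxygen atoms surround it. That unlabelled oxygen stays on C2 and becomes the other oxygen of carbon dioxide. C3 bears the pyridine ring through C8, stands between N4 and O9, and has a double bond to N4 that is drawn on both sides of the arrow. N4 carries no substituent outside the five-membered ring; its neighbours on the left are O5 and C3. C8 belongs to the six-membered pyridine ring and stands directly next to the pyridine nitrogen, which has no label and none of the changing bonds. None of the labelled atoms bears a hydrogen. On the right, N4 links C8 to C3, and C3 and O9 complete the isocyanate group on the pyridine ring, while C2 and O5 have left as carbon dioxide.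

How far a bond has come means the share that it has made of its change in Wiberg bond order between the path's two ends; energies are electronic, at B3LYP-D3(BJ)/def2-SVP, in the gas phase, counted from the minimum at the reactant end of the path. This step's barrier is 41.5 kcal/mol and its reaction energy -53.6 kcal/mol. The saddle point in numbers: C8-N4 2.17 Å (bond order 0.14), C8-C3 1.55 Å (bond order 0.81), N4-O5 1.93 Å (bond order 0.36) and C2-O9 2.12 Å (bond order 0.20). 45%: so far, on the mean, the four forming and breaking bonds have come at the saddle point; over 255 steps of the class, computed alike, the median is 45%, and the middle eight tenths run from 44% to 46%: this step lies at that median. Cut in two at their median reaction energy, -46.1 kcal/mol, these steps stand so: the more downhill half has its saddle points at a median of 45%, the other half at 45%: within a point of each other: in this class the two halves do not part; this step is of the more downhill half. Beside two other classes computed alike, from the most downhill on, each with its median reaction energy and the median of how far the bonds have come at its saddle points: this step's class, 255 steps: -46.1 kcal/mol, 45%; a Chapman rearrangement, 132 steps: -18.7 kcal/mol, 46%; a 1,2-shift of silicon from carbon to oxygen in an acylsilane, 48 steps: +32.2 kcal/mol, 56%. On a next step of this step's class allow for one point to either side of the class's median: eight of ten or more of its steps lie within that.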